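Look at the two molecules as drawn, and start with `C[C:5]1=[N+:8]([O-:1])CCC1`. The carbon C5 carries a methyl group and sits in a five-membered ring, double-bonded to N8. Its three neighbours are that methyl group, N8 and a ring methylene. N8 bears a formal positive charge, and O1 on N8 bears the formal negative one. The partner is `COC(=O)C[C:4]#[CH:3]`. What sits on its two alkyne carbons? C3 carries a hydrogen, and C4 carries a methylene group that leads on to the methyl ester.

You now have two unlike ends on each molecule, C5 and O1 on one, C3 and C4 on the other. How can they pair up? There are two ways. On the substituted carbon at carbon path, drawn as `C[C:5]1=[N+:8]([O-:1])CCC1.COC(=O)C[C:4]#[CH:3]>>COC(=O)C[C:4]1=[CH:3][O:1][N:8]2CCC[C@@:5]21C`, C5-C4 forms and O1-C3 forms. On the substituted carbon at oxygen path, drawn as `C[C:5]1=[N+:8]([O-:1])CCC1.COC(=O)C[C:4]#[CH:3]>>COC(=O)C[C:4]1=[CH:3][C@@:5]2(C)CCC[N:8]2[O:1]1`, C5-C3 forms and O1-C4 forms. Both paths use the same atoms and differ in which partner each alkyne carbon takes. In each product a new five-membered ring holds C5, N8, O1, C3 and C4, while C5-N8 drops to a single bond and C3-C4 drops to a double bond. In both products C4 keeps its methylene group and C3 keeps its hydrogen.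

That leaves three open questions. How far have the new bonds come at each transition state? How evenly have they come? Which pairing comes to the smaller barrier?

You need a measure for the bonds. By bond order is meant the Wiberg bond order in the IAO basis, at B3LYP-D3(BJ)/def2-SVP.

Take the substituted carbon at carbon path to its transition state. How far has each new bond come? C5-C4 has made 32% of its change in bond order at the transition state of the substituted carbon at carbon path, and O1-C3 has made 33% of its change in bond order. For the pair, the two forming bonds have made 32% of their change in bond order on average.

Now walk the substituted carbon at oxygen path to its own transition state and ask the same thing. C5-C3 has made 36% of its change in bond order at the transition state of the substituted carbon at oxygen path, and O1-C4 has made 30% of its change in bond order. For this pair, the two forming bonds have made 33% of their change in bond order on average.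

Now for the energies. Unless something else is named, barriers are counted from the separated molecules and given in electronic energy, in the gas phase, at ωB97M-V/def2-TZVP//B3LYP-D3(BJ)/def2-SVP. How high are the two barriers? From the substituted carbon at oxygen path to the substituted carbon at carbon path the barrier in electronic energy above the separated molecules at ωB97M-V/def2-TZVP//B3LYP-D3(BJ)/def2-SVP in the gas phase goes up by 3.5 kcal/mol, from 10.6 kcal/mol to 14.1 kcal/mol. Put as a verdict, the substituted carbon at oxygen path is favoured over the substituted carbon at carbon path, of the paths computed.

What sets the two transition states apart? Begin with the distance covered by the new bonds: the mean share of their change in bond order that the two forming bonds have made at the transition state of the substituted carbon at oxygen path, 33%, and that at the transition state of the substituted carbon at carbon path, 32%, are about the same. And where on the path do they stand? The transition state is early in both paths. How evenly do the new bonds advance on each path? The synchronicity at the transition state of the substituted carbon at oxygen path, 0.91, is smaller than that at the transition state of the substituted carbon at carbon path, 0.98. Look closer at the pair on the substituted carbon at carbon path: at the transition state of the substituted carbon at carbon path, O1-C3 and C5-C4 are about equally far along.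

Now set the two products side by side. The reaction energy in electronic energy between the separate, relaxed molecules of the two sides at ωB97M-V/def2-TZVP//B3LYP-D3(BJ)/def2-SVP in the gas phase on the substituted carbon at carbon path, -48.0 kcal/mol, is higher than that on the substituted carbon at oxygen path, -50.8 kcal/mol.

Then come back to the barriers once more: the barrier in electronic energy above the separated molecules at B3LYP-D3(BJ)/def2-SVP in the gas phase on the substituted carbon at carbon path, 8.8 kcal/mol, is higher than that on the substituted carbon at oxygen path, 5.4 kcal/mol.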